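At the reactant end of the path the chain is open, and I read the step from the drawing: `C[Si](C)(C)[C-:4]([CH:5]=[CH2:3])[N+:8](C)=[CH2:7]>>C[Si](C)(C)[C:4]1=[CH:5][CH2:3][CH2:7][N:8]1C`.

The step drawn here, read from left to right, is a 1,5-electrocyclisation of a C-vinyl azomethine ylide.

Take the left-hand side atom by atom. C4 carries the trimethylsilyl group and the formal negative charge. It is bonded to N8, which holds the formal positive charge and a methyl group, and N8 is double-bonded to the methylene carbon C7. On its other side C4 bears a vinyl group, with C5 double-bonded to the terminal carbon C3. So the two ends of the chain are the carbons C3 and C7, and the atoms between them run C5, C4, N8.

On the right-hand side, C7-C3 is a new bond, and it closes a five-membered ring of C4, C5, C3, C7 and N8. The double bonds shift around that ring: C4-C5 rises to a double bond, C5-C3 drops to a single bond, and N8-C7 drops to a single bond. The formal charges are gone from the drawing of the ring. The trimethylsilyl group stays on C4 and the methyl group stays on N8.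

The drawing leaves open where the transition state lies, how high it stands and how C7-C3 builds up along the way. For those answers I turn to the calculation. What follows is electronic energy at B3LYP-D3(BJ)/def2-SVP in the gas phase wherever nothing else is named, with each barrier counted from the minimum at the reactant end of the path. Also, by bond order is meant the Wiberg bond order in the IAO basis. The path has a single stage.

Where on that path does the transition state lie? The transition state comes at 33% of the stretch of the path in which the bonds change.

How far has the bond change come at that point? Judged by how far the bond change has come at the transition state, 32% (under 40% early, over 60% late), the transition state is early; the per cent of the stretch says where it lies on the way, which is another measure.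

How high does the transition state stand? The calculation finds a barrier in electronic energy above the minimum at the reactant end of the path at B3LYP-D3(BJ)/def2-SVP in the gas phase that comes to 9.2 kcal/mol. Beside it stands a barrier in electronic energy above the minimum at the reactant end of the path at ωB97M-V/def2-TZVP//B3LYP-D3(BJ)/def2-SVP in the gas phase that comes to 8.5 kcal/mol.

Now to the two carbons that join up, C3 and C7. At what point on the path does C7-C3 reach the middle of its change? C7-C3 reaches half of its change at 47% of the stretch of the path in which the bonds change.

The gap between C7 and C3 is the thing to read next. 51% into the stretch of the path in which the bonds change, the electronic energy at B3LYP-D3(BJ)/def2-SVP in the gas phase stands at 5.8 kcal/mol above the minimum at the reactant end of the path; C7-C3 is 2.24 Å long (bond order 0.64).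

Further along, C3 and C7 are again the atoms to watch. 97% into that stretch the energy stands at -27.5 kcal/mol; C7-C3 is 1.74 Å long (bond order 0.96).

The point at 97% of that stretch is not the path's end: its energy stands 13.5 kcal/mol above the minimum at the product end of the path. The whole step has a reaction energy in electronic energy between the minima at the two ends of the path at B3LYP-D3(BJ)/def2-SVP in the gas phase that comes to -41.0 kcal/mol.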